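Notes on this one, groups at the reacting atoms first: in `C[N:9](C)/[CH:3]=[CH:5]/C=O`, C3 carries the dimethylamino group through N9 and one hydrogen, C5 carries the formyl group and one hydrogen, and the double bond C3-C5 joins them, with the two groups trans as drawn. In `[CH2:1]=[O+:4][O-:8]`, C1 is a methylene end double-bonded to O4, which has the formal plus charge, and O8 on O4 has the formal minus charge. The whole step as drawn: `[CH2:1]=[O+:4][O-:8].C[N:9](C)/[CH:3]=[CH:5]/C=O>>C[N:9](C)[C@H:3]1[CH2:1][O:4][O:8][C@@H:5]1C=O`. The step drawn here, read from left to right, is a 1,3-dipolar cycloaddition of a carbonyl oxide to an alkene. The product `C[N:9](C)[C@H:3]1[CH2:1][O:4][O:8][C@@H:5]1C=O` is one neutral molecule with a ring of five atoms: C3, C1, O4, O8 and C5. Two new bonds appear: C1-C3 forms between the methylene end and the amino-bearing carbon, and O8-C5 forms between the terminal oxygen and the formyl-bearing carbon. C1-O4 drops to a single bond, and C3-C5 drops to a single bond. O4 and O8 carry no formal charge on the product side. C3 and C5 are stereocentres in the product as drawn. The comparison is of electronic energies in the gas phase; reaction energies are differences between the separate, relaxed molecules of the two sides; one set of geometries, optimised at B3LYP-D3(BJ)/def2-SVP, serves both levels. From B3LYP/def2-SVP to B3LYP-D3(BJ)/def2-SVP this step's reaction energy goes from -43.3 kcal/mol to -49.4 kcal/mol: the reaction energy shifts by -6.1 kcal/mol. Among the 241 steps counted for this class, the shift has its median at -5.2 kcal/mol; -6.5 kcal/mol to -4.5 kcal/mol holds eight of ten; among those counted, this step lies inside that span. With a further step of this class in hand, take 5.2 kcal/mol off its reaction energy at B3LYP/def2-SVP to estimate the one at B3LYP-D3(BJ)/def2-SVP, with a margin of 1.3 kcal/mol, as far as that span reaches from the median; it is the shift's spread that the margin measures: how near either level comes to the true value is another matter. This step by the rule: -43.3 kcal/mol less 5.2 kcal/mol comes to -48.5 kcal/mol; at B3LYP-D3(BJ)/def2-SVP the calculation gives -49.4 kcal/mol, 0.9 kcal/mol away, inside the margin.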